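`CS[C:8](=[S:2])[O:5][C:7](C)(C)[CH2:3]CC#N`

Two methyl groups sit on C7 and a methylsulfanyl group on C8 in the step `CS[C:8](=[S:2])[O:5][C:7](C)(C)[CH2:3]CC#N>>CS[C:8]([SH:2])=[O:5].C[C:7](C)=[CH:3]CC#N`. The step drawn here, read from left to right, is a Chugaev elimination. The reactant `CS[C:8](=[S:2])[O:5][C:7](C)(C)[CH2:3]CC#N` has C8 as a thiocarbonyl carbon, double-bonded to S2 and single-bonded to O5, and O5 links C8 to C7. C7 is also bonded to C3, a methylene carbon that carries H3, a second hydrogen and a cyanomethyl group. The product side holds two separate molecules. One, `CS[C:8](=[O:5])[SH:2]`, has a carbonyl group between C8 and O5, and S2 on C8 now holds H3. The other, `C[C:7](C)=[CH:3]CC#N`, is an unsaturated nitrile with a double bond between C7 and C3, and C3 keeps one hydrogen beside the cyanomethyl group. H3-S2 is the new bond on the product side. C3-H3 is lost, and C7-O5 breaks, which parts the two molecules. C3-C7 rises to a double bond, O5-C8 rises to a double bond, and C8-S2 drops to a single bond. H3 passes from C3 to S2, and at the transition state the reacting atoms form a ring of six atoms. One set of geometries, optimised at B3LYP-D3(BJ)/def2-SVP, serves both levels; all energies are electronic energies in the gas phase; by reaction energy is meant the difference between the separate, relaxed molecules of the two sides. This step's reaction energy is 3.9 kcal/mol at B3LYP/def2-SVP and 14.7 kcal/mol at B3LYP-D3(BJ)/def2-SVP; that is a shift of +10.8 kcal/mol. For this class (224 counted steps), the median shift is +7.8 kcal/mol, with eight of ten between +5.5 kcal/mol and +10.0 kcal/mol; this step, not one of those counted, lies over that span. With a further step of this class in hand, the reaction energy at B3LYP-D3(BJ)/def2-SVP is estimated as the one at B3LYP/def2-SVP plus 7.8 kcal/mol, with a margin of 2.3 kcal/mol, as far as that span reaches from the median; what the margin covers is the shift's spread among the counted steps, not the error of either level. Worked on this step, 3.9 kcal/mol plus 7.8 kcal/mol makes 11.7 kcal/mol, where B3LYP-D3(BJ)/def2-SVP gives 14.7 kcal/mol, 3.0 kcal/mol away, outside the margin; without the median shift the two values lie 10.8 kcal/mol apart.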